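Notes to self, on this step: `CC[C:9]#[N+:7][CH2-:5].COC(=O)[C:4]#[C:2]C>>CC[C:9]1=[N:7][CH2:5][C:4](C(=O)OC)=[C:2]1C`.

The forecaster's first thought on seeing the structures was that the negatively charged C5 should be the nucleophilic end of the array C5, N7, C9, but this was probably a mistake, as in a simple nitrile ylide that end is usually the nitrile carbon, C9. From that premise the forecaster reasoned that C9 would be the electrophilic end.

The step drawn here, read from left to right, is a 1,3-dipolar cycloaddition of a nitrile ylide to an alkyne.

Partner A is `[CH2-:5][N+:7]#[C:9]CC`, which bears C5, N7 and C9, and partner B is `C[C:2]#[C:4]C(=O)OC`, which bears C2 and C4.

Reading the drawing: C5 bonds to C4, the alkyne carbon with the ester group, and C9 bonds to C2, the alkyne carbon with the methyl group. The product holds a five-membered ring with one nitrogen in it. No bond is drawn as breaking.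

Back to the forecast, starting with the height of the barrier. Taking C5 for the nucleophilic end, the forecaster reasoned that simple polarization would send C5 to C2, the carbon remote from the ester group. Bonding C5 to C4 was thought to be a mismatch. The forecaster expected that mismatch to push the barrier up. Against this, the forecaster argued that a nitrile ylide should be a very reactive dipole with a small frontier gap. It also thought the ester group would activate the alkyne. Both effects were expected to hold the barrier down. The forecaster reasoned that counting from the complex would lower the reference as well.

On the lengths, the forecaster expected C5-C4 to be the shorter bond at the transition state, because C5, as the supposed nucleophilic end, would be the most reactive site of the dipole and C4 would be conjugated to the ester group. It expected the supposed mismatch to keep the two distances close together.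

On the look of the transition state, the forecaster reasoned that strong new bonds and conjugation would make the step strongly exothermic. It expected the bonds to be still long at that point and the partners only lightly distorted, which would make the transition state early.

Now the calculation. The path has a single stage. Here the level is ωB97M-V/def2-TZVP//B3LYP-D3(BJ)/def2-SVP in the gas phase, energies are told in electronic energy and a barrier is measured from the complex of the two partners, save where something else is named.

The calculation gives a barrier of 9.5 kcal/mol in electronic energy above the complex of the two partners at ωB97M-V/def2-TZVP//B3LYP-D3(BJ)/def2-SVP in the gas phase. The blind forecast of 13.0 kcal/mol for the barrier in electronic energy above the complex of the two partners at ωB97M-V/def2-TZVP//B3LYP-D3(BJ)/def2-SVP in the gas phase came out 3.5 kcal/mol too high.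

The whole step comes with a reaction energy that comes to -95.6 kcal/mol in electronic energy between the minima at the two ends of the path at ωB97M-V/def2-TZVP//B3LYP-D3(BJ)/def2-SVP in the gas phase.

Next, what the climb is made of. The electronic distortion energy of partner A at B3LYP-D3(BJ)/def2-SVP in the gas phase, 7.4 kcal/mol, and that of partner B, 6.5 kcal/mol, are about the same. Set against those costs is an electronic interaction energy of -13.2 kcal/mol between the two distorted partners at the transition state at B3LYP-D3(BJ)/def2-SVP in the gas phase.

On to the geometry. The optimised structure has a C9-C2 distance of 2.33 Å at the transition state. The forecast of 2.42 Å for C9-C2 came out 0.09 Å too long, which counts as a hit.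

For the other new bond there is a C5-C4 distance of 2.67 Å. The forecast of 2.30 Å for C5-C4 came out 0.37 Å too short.

For scale, the finished ring has a C9-C2 distance of 1.49 Å at the product end of the path and a C5-C4 distance of 1.50 Å.

How far have the bonds come? By bond order is meant the Wiberg bond order in the IAO basis, by charge the IAO charge, at B3LYP-D3(BJ)/def2-SVP. The saddle point carries a bond order of 0.24 for C9-C2 at the transition state and a bond order of 0.13 for C5-C4. C9-C2 has covered 22% of the way to its product bond order, and C5-C4 has covered 13% of the way to its product bond order. On average the two forming bonds stand at 18% of their change in bond order.

The two bonds already present in the partners stand at a bond order of 2.51 for C2-C4 and a bond order of 1.51 for C5-N7.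

Charge moves as well: partner A has given up 0.20 e of charge at the transition state, and partner B has taken up 0.20 e of charge at the transition state.

As to the look of the saddle point, the blind forecast that the transition state would be early holds: this is an early transition state.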